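Study notes, ketene plus aldehyde, for when I come back to this.

Start with what sits where. In the ketene `CC[C:3](C)=[C:9]=O`, C3 carries an ethyl group and a methyl group and no hydrogen. C3 is double-bonded to C9, and C9 has two double bonds, one to C3 and one to its terminal oxygen. In the aldehyde `FC(F)[CH:5]=[O:4]`, C5 carries one hydrogen and the difluoromethyl group, and C5 is double-bonded to O4.

The product `CC[C@@:3]1(C)[C:9](=O)[O:4][C@@H:5]1C(F)F` has a four-membered ring with an ester group built into it. The ketene brings C3 and C9 to the ring, and the aldehyde brings C5 and O4. Reading round it, C3 is joined to C9, C9 to O4, O4 to C5, and C5 back to C3. C9 keeps its terminal oxygen as the carbonyl oxygen. The ethyl and methyl groups stay on C3, which ends up with four carbon neighbours. The difluoromethyl group and the hydrogen stay on C5. Both C3 and C5 are stereocentres as drawn.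

The whole change in one line: `CC[C:3](C)=[C:9]=O.FC(F)[CH:5]=[O:4]>>CC[C@@:3]1(C)[C:9](=O)[O:4][C@@H:5]1C(F)F`. Two new bonds form, C3-C5 and C9-O4. C3-C9 drops to a single bond, and C5-O4 drops to a single bond. No hydrogen moves anywhere.

By bond order is meant the Wiberg bond order in the IAO basis.

Open questions for the path. Where does the transition state lie? Do C3-C5 and C9-O4 change together or one after the other? How high is the barrier?

One convention for all the energies here: barriers are counted from the complex of the two partners; unless something else is named they are given in electronic energy, in the gas phase, at B3LYP-D3(BJ)/def2-SVP.

Now from the two partners toward the ring. In the calculation, the path has a single stage. The atoms to watch are C3 and C5 on one side of the forming ring and C9 and O4 on the other. On the climb, the calculation has this: at 24% of the stretch of the path in which the bonds change the electronic energy at B3LYP-D3(BJ)/def2-SVP in the gas phase is 21.5 kcal/mol above the complex of the two partners, with C3-C5 at 2.14 Å (bond order 0.26), C9-O4 at 2.34 Å (0.09).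

Next stop is the saddle point itself. The transition state lies at 36% of the stretch of the path in which the bonds change, and judged by how far the bond changes have come, the transition state is early. The saddle point carries a barrier in electronic energy above the complex of the two partners at B3LYP-D3(BJ)/def2-SVP in the gas phase that comes to 25.8 kcal/mol. The same saddle point also carries a barrier in electronic energy above the complex of the two partners at ωB97M-V/def2-TZVP//B3LYP-D3(BJ)/def2-SVP in the gas phase that comes to 25.0 kcal/mol.

Which of the two new bonds has come further at the top? At the transition state, C3-C5 is further along than C9-O4. Taking each new bond on its own along the stretch, C3-C5 reaches half of its change at 38% of the stretch of the path in which the bonds change, and C9-O4 reaches half of its change at 55% of that stretch.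

Then the path runs on toward the ring of the product, and the same two distances are what to look at. On that side of the saddle point, at 74% of the stretch of the path in which the bonds change the electronic energy at B3LYP-D3(BJ)/def2-SVP in the gas phase is 4.7 kcal/mol below the complex of the two partners, with C3-C5 at 1.64 Å (bond order 0.88), C9-O4 at 1.60 Å (0.78).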